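Start with what the drawing of `CC(C)/[CH:3]=[S+:8]/[O-:7]` gives for certain. C3 bears an isopropyl group and one hydrogen and is double-bonded to S8, and S8 bears O7, with a formal positive charge on sulfur and a formal negative charge on oxygen. In `COC(=O)OC[C:2]#[CH:6]` the triple bond joins C2, which bears the methylene of the carbonate group, to C6, which bears only hydrogen.

What can happen at all? C3 and O7 are the two ends of the three-atom unit, and C2 and C6 are the two ends of the triple bond, so a ring of five atoms can close in two ways. On the substituted carbon at carbon path, `CC(C)/[CH:3]=[S+:8]/[O-:7].COC(=O)OC[C:2]#[CH:6]>>COC(=O)OC[C:2]1=[CH:6][O:7][S:8][C@H:3]1C(C)C`, C3-C2 forms and O7-C6 forms. On the substituted carbon at oxygen path, `CC(C)/[CH:3]=[S+:8]/[O-:7].COC(=O)OC[C:2]#[CH:6]>>COC(=O)OC[C:2]1=[CH:6][C@H:3](C(C)C)[S:8][O:7]1`, C3-C6 forms and O7-C2 forms. In both, C3-S8 drops to a single bond and C2-C6 drops to a double bond. In `COC(=O)OC[C:2]1=[CH:6][O:7][S:8][C@H:3]1C(C)C` the ring carbon with the carbonate methylene is bonded to C3, and in `COC(=O)OC[C:2]1=[CH:6][C@H:3](C(C)C)[S:8][O:7]1` it is bonded to O7.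

Which pairing should have the lower barrier? The forecaster reasoned that pairing C3 with the bare C6 would keep the isopropyl group away from the carbonate methylene. It argued that the opposite pairing would push those two groups against each other on adjacent ring atoms, at a cost in energy. It reasoned that C3 would be the end with the larger coefficient in the occupied frontier orbital, and that C6 would carry the larger coefficient of the empty one. The forecaster judged that the electronic bias of the carbonate would be modest. The forecaster expected that the substituted carbon at oxygen path would have the lower barrier, by a gap coming mainly from the isopropyl group.

Energies are given in electronic energy at ωB97M-V/def2-TZVP//B3LYP-D3(BJ)/def2-SVP in the gas phase, unless something else is named, and a barrier is counted from the separated molecules. For the ordering of the two paths, the blind forecast that the substituted carbon at oxygen path would have the lower barrier holds: the barrier in electronic energy above the separated molecules at ωB97M-V/def2-TZVP//B3LYP-D3(BJ)/def2-SVP in the gas phase on the substituted carbon at carbon path, 21.1 kcal/mol, is higher than that on the substituted carbon at oxygen path, 18.2 kcal/mol. The blind forecast of 3.5 kcal/mol for the gap by which the substituted carbon at oxygen path would lie below the other, both barriers taken in electronic energy above the separated molecules at ωB97M-V/def2-TZVP//B3LYP-D3(BJ)/def2-SVP in the gas phase, came out 0.6 kcal/mol too large, which counts as a hit. In the calculation, the barrier in electronic energy above the separated molecules at ωB97M-V/def2-TZVP//B3LYP-D3(BJ)/def2-SVP in the gas phase of the substituted carbon at oxygen path lies 2.9 kcal/mol below that of the substituted carbon at carbon path, and the substituted carbon at oxygen path is favoured over the substituted carbon at carbon path, of the paths computed.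

A careful reader will ask for a second level. The barrier in electronic energy above the separated molecules at B3LYP-D3(BJ)/def2-SVP in the gas phase on the substituted carbon at carbon path, 9.7 kcal/mol, is higher than that on the substituted carbon at oxygen path, 7.6 kcal/mol. And the products at the end of each path? The reaction energy in electronic energy between the separate, relaxed molecules of the two sides at ωB97M-V/def2-TZVP//B3LYP-D3(BJ)/def2-SVP in the gas phase on the substituted carbon at carbon path, -56.6 kcal/mol, and that on the substituted carbon at oxygen path, -56.9 kcal/mol, are about the same.

That leaves the transition states, where on both paths the reacting atoms form a ring of five atoms. By bond order is meant the Wiberg bond order in the IAO basis, by charge the IAO charge, at B3LYP-D3(BJ)/def2-SVP. How far along is each path at that point? The transition state is early in both paths.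

Next, the two new bonds of each path. C3-C2 has made 31% of its change in bond order at the transition state of the substituted carbon at carbon path, and O7-C6 has made 29% of its change in bond order. At the transition state of the substituted carbon at carbon path, C3-C2 and O7-C6 are about equally far along. Now the other pairing. C3-C6 has made 37% of its change in bond order at the transition state of the substituted carbon at oxygen path, and O7-C2 has made 22% of its change in bond order. C3-C6 is further along than O7-C2 at the transition state of the substituted carbon at oxygen path.

What do the atoms carry at these two saddle points? The alkyne carbons of the path that bonds C3 to C2 show C2 with a charge of -0.11 e at the transition state of the substituted carbon at carbon path and C6 with a charge of -0.11 e. Those of the path that bonds C3 to C6 show C6 with a charge of -0.24 e at the transition state of the substituted carbon at oxygen path and C2 with a charge of 0.04 e. For the carbon end of the three-atom unit, the charge on C3 at the transition state of the substituted carbon at carbon path, -0.27 e, and that at the transition state of the substituted carbon at oxygen path, -0.26 e, are about the same. At its oxygen end, the charge on O7 at the transition state of the substituted carbon at oxygen path, -0.73 e, is more negative than that at the transition state of the substituted carbon at carbon path, -0.69 e.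

Does the charge on O7 go along with the barrier here?

In this pair the lower barrier in electronic energy above the separated molecules at ωB97M-V/def2-TZVP//B3LYP-D3(BJ)/def2-SVP in the gas phase goes with the more negative charge on O7 at the transition state.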